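`c1cncc([C:7](c2cccnc2)=[CH:6][CH2:2][N:4]=[N+:9]=[N-:3])c1`

Two pyridine rings sit on the alkene carbon C7 and an azide group sits on the methylene carbon C2, with the alkene carbon C6 between them, in the reaction `c1cncc([C:7](c2cccnc2)=[CH:6][CH2:2][N:4]=[N+:9]=[N-:3])c1>>c1cncc([C:7](c2cccnc2)([N:3]=[N+:9]=[N-:4])[CH:6]=[CH2:2])c1`. As drawn, from left to right, this step is a [3,3]-sigmatropic shift of an allylic azide (Winstein rearrangement). The reactant is a primary allylic azide: its azide group is attached through N4 to C2, and C6-C7 is its alkene. The product is an isomer of the reactant, a tertiary allylic azide, and it ends in a vinyl group whose terminal methylene is C2. The atoms that take part form a chain of six, running N3, N9, N4, C2, C6, C7, and the two ends of this chain are the atoms that become bonded. N3-C7 is the new bond on the product side, and it joins the azide group to the carbon that holds the two pyridine rings. N4-C2 is lost, and with it the link between the azide group and the methylene carbon. C2-C6 rises to a double bond and C6-C7 drops to a single bond. C7 carries no hydrogen, and in the product it has four single bonds, to the two rings, to C6 and to N3. The formal negative charge of the azide group stands on N3 in the reactant and on N4 in the product. For both reaction energies the reactant side's energy is taken off the product side's: a difference between the reactant and the product, each at its lowest located minimum; everything here is at B3LYP-D3(BJ)/def2-SVP in the gas phase, the geometries and harmonic frequencies too; the class is one in which one molecule becomes another. A correction of -0.8 kcal/mol leads from this step's reaction energy of 7.2 kcal/mol in electronic energy to 6.4 kcal/mol with zero-point energy. Zero-point energy is what vibrations hold even at absolute zero; as many molecules leave as entered, and what changes is how stiff the vibrations are. Whatever the class, over 14,077 computed steps in which one molecule becomes another, the largest with 26 non-hydrogen atoms, around a median of 0.0 kcal/mol, four in five of the corrections lie from -0.9 kcal/mol to +1.8 kcal/mol; without a class to go by, the estimate is the electronic reaction energy itself, give or take 1.8 kcal/mol. Among 108 counted steps of this class the median correction is -0.5 kcal/mol; -0.9 kcal/mol to -0.3 kcal/mol holds four in five; this step lies inside that range. The finer rule puts the reaction energy with zero-point energy of a further step of the class at its electronic reaction energy less 0.5 kcal/mol, margin 0.4 kcal/mol, as far as that range reaches from the median; neither margin says how accurate a reaction energy is at this level: each measures the spread of the correction. This step by the coarser rule: 7.2 kcal/mol unchanged, against 6.4 kcal/mol from the calculation, a gap of 0.8 kcal/mol, inside that rule's margin of 1.8 kcal/mol. With the class's median instead, 7.2 kcal/mol less 0.5 kcal/mol makes 6.7 kcal/mol, 0.3 kcal/mol away from the computed 6.4 kcal/mol, inside the class's margin of 0.4 kcal/mol; of the two the class's rule lands nearer.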